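`Cl[C:4](=[CH2:9])[CH:2]=[O:8].C1C[CH:6]=[CH:1]O1>>Cl[C:4]1=[CH:2][O:8][C@@H:1]2OCC[C@@H:6]2[CH2:9]1`

`CC[C:4](=[CH2:9])[CH:2]=[O:8].C1C[CH:6]=[CH:1]O1>>CC[C:4]1=[CH:2][O:8][C@H:1]2OCC[C@H:6]2[CH2:9]1`

The two reactions drawn here belong to one class: read from left to right, each is a hetero-Diels-Alder reaction of a heterodiene with an alkene.

Both reactions use one and the same alkene: a five-membered ring of four carbons and one oxygen, with its double bond between C6 and C1 and the ring oxygen attached to C1. Both also use the same kind of four-atom heterodiene, an unsaturated aldehyde: O8 is the aldehyde oxygen, C2 the aldehyde carbon, C4 the next carbon along, and C9 the methylene end of the carbon-carbon double bond. In each reaction two bonds form, C9-C6 and O8-C1. No bond breaks outright; the double bonds shift instead. C9-C4 drops to a single bond, C2-O8 drops to a single bond, C6-C1 drops to a single bond, and C4-C2 rises to a double bond. The one change between the reactions is the group on C4: a chlorine atom in the chloro member, an ethyl group in the ethyl member. C4 takes up neither new bond, and it stands directly next to C9, which does. Each product has a new six-membered ring holding one oxygen, built from O8, C2, C4, C9, C6 and C1 and fused to the old five-membered ring along C6-C1. The chloro member's product keeps chlorine on the ring double bond at C4, the ethyl member's keeps ethyl there, and C1 now carries two oxygens.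

The geometries come from the gas phase for both media; electronic energy and the level B3LYP-D3(BJ)/def2-SVP apply to every barrier here; the two barriers have the same kind of zero: the separated molecules; which barrier is the lower is said only for gaps over 1.0 kcal/mol.

In the gas phase one finds a barrier of 6.5 kcal/mol for the chloro member and of 13.8 kcal/mol for the ethyl member: the chloro member has the lower barrier, by 7.3 kcal/mol.

For the chloro member the barrier in a conductor-like polarizable continuum model of toluene is 5.8 kcal/mol, for the ethyl member it is 13.5 kcal/mol; between the two lies a gap of 7.7 kcal/mol, the chloro member being the lower.

The change from the gas phase to the conductor-like model of toluene moves the chloro member's barrier by -0.7 kcal/mol and the ethyl member's by -0.3 kcal/mol; the gap, the ethyl member's barrier less the chloro member's, goes from +7.3 kcal/mol to +7.7 kcal/mol: a move of 0.4 kcal/mol.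

Among 110 counted pairs that 138 reactions of the class form, barriers move by 0.5 kcal/mol in the median, gaps by 0.2 kcal/mol, each taken without its sign; in eight of ten pairs the gap moves by 0.6 kcal/mol at most; counted over the 65 pairs whose gap is called in the gas phase: the same order in the conductor-like model of toluene in 63, the other order in none, too close to call in 2; this pair is one of those counted.

For a further pair of this class, the gap in the gas phase carries over to the conductor-like model of toluene as it is, within 0.6 kcal/mol in eight cases of ten; against a gap's 0.2 kcal/mol, a barrier's own median move is 0.5 kcal/mol: twice as much or more; what is counted is what the change of medium does to a pair's gap, not the error of the continuum model.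

For this pair the gap's move is 0.4 kcal/mol: within the 0.6 kcal/mol that covers eight cases of ten; the chloro member has the lower barrier in the gas phase and in the conductor-like model of toluene alike: the order holds.

How often such an estimate holds was counted on some computed cases of the class; for further cases it may hold less often.

With the geometries unchanged, a better level, ωB97M-V/def2-TZVP, gives gas-phase barriers of 14.6 kcal/mol for the chloro member and 21.2 kcal/mol for the ethyl member.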